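Which bonds have to be made and broken in `C[C:5](=[O:9])[SiH2:4]c1cccc(F)c1>>C[C:5][O:9][SiH2:4]c1cccc(F)c1`? Si4-O9 has to form and Si4-C5 has to break, and C5-O9 drops to a single bond. As drawn, from left to right, this step is a 1,2-shift of silicon from carbon to oxygen in an acylsilane.

Now go through the reactant with me. What do you find at C5? You find three partners: a methyl carbon, O9 through a double bond, and Si4 through a single bond, so C5 is the carbonyl carbon of an acetyl group, and that acetyl group stands directly on silicon. What does O9 carry? It is bonded to C5 alone, as a terminal oxygen. Now look at Si4. It bears four single bonds: one to C5, two to hydrogens, and one to a carbon of a benzene ring. Where is the fluorine on that ring? Count round the six ring atoms from the carbon bonded to silicon and you meet it at the meta position, with one ring carbon between the two substituted carbons. The ring, its fluorine, the two hydrogens on Si4 and the methyl group on C5 stand unchanged on both sides of the arrow, and both structures are neutral as drawn.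

And the product? What is new in it is the Si4-O9 bond. O9 now bridges C5 and Si4 through two single bonds. C5 bears two bonds, to its methyl carbon and to O9, and Si4 has four single bonds, with O9 in the place of C5.

Electronic energies in the gas phase, barriers from the reactant at its lowest located minimum; both levels on geometries from B3LYP-D3(BJ)/def2-SVP. The barrier of this step: 36.5 kcal/mol at B3LYP-D3(BJ)/def2-SVP; 28.6 kcal/mol at ωB97M-V/def2-TZVP; the move, -7.9 kcal/mol. Its class, 43 steps computed alike, has a median of -7.1 kcal/mol for that change, with eight of ten from -7.8 kcal/mol to -6.7 kcal/mol: this step lies under the lower end of that span. In eight of ten or more of these steps the class's median, added to the barrier at B3LYP-D3(BJ)/def2-SVP, gave the barrier at ωB97M-V/def2-TZVP to within 0.7 kcal/mol: on a next step of the class computed alike allow for that much. On this step itself 36.5 kcal/mol with the median added gives 29.4 kcal/mol, 0.8 kcal/mol from the 28.6 kcal/mol at ωB97M-V/def2-TZVP: outside that allowance; taken as it is, the barrier at B3LYP-D3(BJ)/def2-SVP misses that at ωB97M-V/def2-TZVP by 7.9 kcal/mol; this step is one of the 43 steps counted.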